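`[N-:4]=[N+:9]=[O:1].CC[C:5]1=[CH:6]CCCC1>>CC[C@:5]12CCCC[C@H:6]1[N:4]=[N:9][O:1]2`

`[N-:4]=[N+:9]=[O:1].CCOC(=O)[C:5]1=[CH:6]CCCC1>>CCOC(=O)[C@@:5]12CCCC[C@@H:6]1[N:4]=[N:9][O:1]2`

One class holds both reactions shown: taken from left to right as drawn, either one is a 1,3-dipolar cycloaddition of nitrous oxide to an alkene.

Nitrous oxide stands on the left-hand side of both the ethyl member and the ethoxycarbonyl member, as the chain N4-N9-O1, with a formal negative charge on N4 and a formal positive charge on N9. Its partner in each member is a ring of six carbon atoms with a double bond between C5 and C6, and C6 carries one hydrogen. On the right-hand side of each stands one molecule with two fused rings: the six-membered carbon ring and a new five-membered ring of C5, C6, N4, N9 and O1, the two sharing the C5-C6 bond. Two bonds form, O1-C5 and N4-C6. C5-C6 drops to a single bond, O1-N9 drops to a single bond, and the formal charges are gone. The one group that is changed stands on C5: an ethyl group, joined through its methylene carbon, in the ethyl member, and an ethoxycarbonyl group, joined through its carbonyl carbon, in the ethoxycarbonyl member. On the left-hand side that group sits on an atom of the double bond. On the right-hand side it sits on the same atom, C5, which now also bears O1 at the ring fusion.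

Structures are not part of the comparison: reactants and products are those of B3LYP-D3(BJ)/def2-SVP, and so are the harmonic frequencies; the reaction energies compared come from the single level B3LYP-D3(BJ)/def2-SVP, for the gas phase; both reaction energies are defined alike: the difference between the separate, relaxed molecules of the two sides, with the left-hand side subtracted; a difference of 1.0 kcal/mol or less is too close to call; above that, the lower reaction energy is the more negative or less positive one; in the zero-point-corrected energy each molecule's electronic energy is raised by the zero-point energy of its harmonic vibrations.

Taken in electronic energy, the reaction energy is -9.0 kcal/mol in the ethyl member's case and -2.6 kcal/mol in the ethoxycarbonyl member's; the two differ by 6.4 kcal/mol, with the ethyl member the lower.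

The reaction energies in the zero-point-corrected energy are -6.0 kcal/mol (the ethyl member) and 0.2 kcal/mol (the ethoxycarbonyl member); the ethyl member's reaction energy is the lower of the two, by 6.2 kcal/mol.

The ethoxycarbonyl member's reaction energy less the ethyl member's equals the energy of an exchange on paper, in which the ethoxycarbonyl member's reaction runs forwards and the ethyl member's backwards.

The ethyl member's reaction energy shifts by +3.0 kcal/mol between electronic energy and the zero-point-corrected energy; the ethoxycarbonyl member's shifts by +2.8 kcal/mol; the difference between the two changes by 0.2 kcal/mol, from +6.4 kcal/mol to +6.2 kcal/mol.

The count for this class covers 242 pairs built from 211 reactions: a pair's difference changes by a median of 0.2 kcal/mol, against 3.2 kcal/mol for a reaction energy alone, both as sizes; in eight pairs out of ten the change is 0.3 kcal/mol or less; 177 pairs can be ranked in electronic energy, and in the zero-point-corrected energy the ranking is unchanged in 172, reversed in none and lost, as too close, in 5; this pair is one of the pairs counted for the class.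

For a pair of the class that was not counted, estimate the difference in the zero-point-corrected energy by the one in electronic energy; eight times out of ten the two lie within 0.3 kcal/mol; in 172 of the 177 ranked pairs the lower member stays the same; for a single reaction energy the median shift is 3.2 kcal/mol: at least twice a difference's 0.2 kcal/mol; agreement between the two settings is counted; the accuracy of the harmonic treatment is a separate matter.

Held against that rule, this pair's difference changes by 0.2 kcal/mol, within the rule's 0.3 kcal/mol; in electronic energy as in the zero-point-corrected energy, the lower reaction energy belongs to the ethyl member.

How often such an estimate holds was counted on some computed cases of the class; for further cases it may hold less often.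

On the same geometries ωB97M-V/def2-TZVP gives electronic reaction energies of -13.7 kcal/mol for the ethyl member and -7.9 kcal/mol for the ethoxycarbonyl member. With zero-point energy that makes -5.1 kcal/mol for the ethoxycarbonyl member, so the sign there depends on the level.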